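Which bonds form and which break? `O=[CH:7][CH2:1]O.C/[CH:10]=[CH:14]\N>>C[C@H:10]([C@H:14](N)[CH:7]=O)[CH2:1]O` is the first reaction on our board. We read along the labels: C1-C10 forms, C7-C14 forms, and C1-C7 breaks. C14-C10 drops to a single bond. Underneath it we write `C[CH3:11].C[c:9]1[n:13][cH:8][nH][cH:3]1>>C[C:9]1=[N:13][CH:8]([CH2:11]C)N[CH2:3]1`, the second reaction. Here C3-H11 forms, C8-C11 forms, and C11-H11 breaks. C8-N13 and C3-C9 each drop to a single bond, and C9-N13 rises to a double bond.

Let us take the upper line slowly. On its left stands a small aldehyde: C7 carries the carbonyl oxygen, and its neighbour C1 is a methylene carbon with a hydroxyl group. To the right of the plus sign stands an alkene, with C10 and C14 joined by the double bond; C10 bears a methyl group and C14 bears an amino group. The aldehyde is cut at C1-C7. The carbonyl end, C7 with its oxygen, is now found on C14. The other end, C1 with its hydroxyl group, is now found on C10. What do we have at the end of the line? An open chain: C14 holds the amino group and the aldehyde group, and C10 holds the methyl group and the hydroxymethyl group. C10 and C14 are drawn as stereocentres in the product, which the alkene carbons were not. In the calculation the transition state has C1, C7, C14 and C10 in a ring of four atoms.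

Now the lower line. The small species on the left is ethane: C11 is one of its carbons, and H11 is one of the hydrogens on C11. To the right of the plus sign stands an imidazole ring, a five-membered ring with two nitrogens. We walk round it: C9, which bears a methyl group, then N13, then C8, then a nitrogen that carries a hydrogen, then C3, which is joined back to C9. The ethane is split at C11-H11. The former H11 is now found on C3, and the ethyl group, attached through C11, is now found on C8. At the end the ring still has its five atoms, and the nitrogen keeps its hydrogen. C3 is now a methylene carbon, C8 carries the ethyl group and one hydrogen, and C9 keeps its methyl group and has its double bond to N13.

Where do the two drawings meet? In each we count two bonds that form and one that breaks. In each, the bond that breaks lies in the species on the left, and its two ends are found at the end on atoms of the species on the right. In the upper line, C10 and C14, the atoms that receive those ends, are direct neighbours. In the lower line, C8 and C3 are joined through the ring nitrogen that bears a hydrogen. The bond that breaks in the first reaction joins two carbons, and both new bonds there join carbons. In the second reaction the bond that breaks joins a carbon to a hydrogen, and the new bonds are one between two carbons and one between a carbon and a hydrogen. The first reaction has no ring in any drawn structure. The second reaction keeps its ring from start to end, and three of the ring bonds change order.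

For the pair on our board, in the second reaction a hydrogen is among the atoms whose bonds form or break, in the first reaction none is; both start from two molecules and end as one; the two are paired because their electronic barriers lie within 5.0 kcal/mol, their heavy atoms within three, they share no molecule and are not of one class.

H11 starts on C11 and ends on C3. Every labelled atom of the first reaction is a carbon.

Each barrier is counted from the separated molecules; all stand at ωB97M-V/def2-TZVP on geometries from B3LYP-D3(BJ)/def2-SVP in the gas phase. Temperature 298.15 K; zero-point and thermal terms from a frequency calculation at B3LYP-D3(BJ)/def2-SVP.

The barrier of the first reaction, kind by kind, in kcal/mol: 70.6 (electronic energy), 71.2 (with zero-point energy), 70.5 (enthalpy), 84.0 (free energy, harmonic, 1 atm), 82.2 (free energy, low modes after Grimme, 1 M). From electronic energy to free energy, the second reaction's barrier in kcal/mol reads 73.0 (electronic energy), 71.7 (zero-point energy added), 71.1 (enthalpy), 82.1 (free energy, harmonic, 1 atm), 80.5 (free energy, low modes after Grimme, 1 M).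

At 298.15 K a move of the standard state from 1 atm to 1 M takes 1.9 kcal/mol (RT ln 24.46) off both free-energy barriers: two molecules become one saddle point in each reaction. What is left of the last step once the standard state is set aside, about +0.2 in the first reaction and about +0.3 kcal/mol in the second, is the low modes' treatment after Grimme.

In electronic energy the second reaction's barrier is the higher by 2.4 kcal/mol; in free energy (low modes after Grimme, 1 M) the first reaction's is, by 1.7 kcal/mol: the order has turned round. Zero-point energy changes the first reaction's barrier less the second's by +1.9, the step to enthalpy by -0.1, the step to free energy by +2.5 and the last step by -0.2 kcal/mol; a plus raises the first reaction's barrier against the second's. Of the four steps the step to free energy moves the gap most; in 42 of every 100 pairs of this kind (a hydrogen at the changing bonds in one reaction alone; both from two molecules to one) chosen as this one is, computed alike, in which one step leads at all, the same step leads. Going from enthalpy to free energy (harmonic, 1 atm) moves the first reaction's barrier by +13.5 and the second reaction's by +11.0 kcal/mol: the first reaction's step is the higher by 2.5 kcal/mol. The first reaction's step from enthalpy to free energy (harmonic, 1 atm), +13.5 kcal/mol, by its parts: +10.8 from translation, +5.8 from rotation, -3.1 kcal/mol from vibrations. The second reaction's step from enthalpy to free energy (harmonic, 1 atm), +11.0 kcal/mol, by its parts: +10.5 from translation, +4.1 from rotation, -3.6 kcal/mol from vibrations. 2.0 kcal/mol of what lies between the two steps comes from the motion of whole molecules (translation and rotation); in the vibrations the two steps differ by 0.5 kcal/mol or less; the larger of the two differences comes from the motion of whole molecules in 82 of 100 pairs of this kind in which this step leads. In this pair, as in 67 of 100 of its kind, the lower zero-point step is that of the reaction with a hydrogen among the atoms whose bonds form or break; here every pair of the kind is counted, whichever step leads, and only the two zero-point steps are compared.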